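`CS(=O)(=O)[N:4]=[N+:6]=[N-:1].CO[C:3](C)=[CH2:8]`

Student: How do I follow this azide and this alkene from the structures to the ring they make?

Tutor: Start with the ring of five atoms in which the bonds change: N4, N6 and N1 of the azide chain, then C8 and C3 of the alkene. Here is the reaction as drawn: `CS(=O)(=O)[N:4]=[N+:6]=[N-:1].CO[C:3](C)=[CH2:8]>>CO[C@:3]1(C)[N:4](S(C)(=O)=O)[N:6]=[N:1][CH2:8]1`. The step drawn here, read from left to right, is a 1,3-dipolar cycloaddition of an azide to an alkene. In the azide, N4 carries the sulfonyl group and is joined to N6, and N6 is joined to the terminal N1. In the alkene, C3 carries a methoxy group and a methyl group, and C8 is the methylene end. Reading across the arrow, two bonds form: N4-C3 and N1-C8. The two ends of the azide chain, N4 and N1, thus go to the two carbons, and a ring closes. In the drawing, N4-N6 drops to a single bond and C3-C8 drops to a single bond. In the product, N6 and N1 share a double bond, C3 carries the methoxy group, the methyl group, N4 and C8, and N1 is joined to C8.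

Two matters stay open until we walk the path: where the transition state lies, and whether the two new bonds change together or one after the other. For the bonds, bond orders are Wiberg bond orders in the IAO basis and charges are IAO charges. As for the energies, the setting, unless another is named: electronic energy, B3LYP-D3(BJ)/def2-SVP, the gas phase, with a barrier measured from the complex of the two partners.

Take the pair N1 and C8 and the pair N4 and C3 at a point on the climb. 26% into the stretch of the path in which the bonds change, the electronic energy at B3LYP-D3(BJ)/def2-SVP in the gas phase stands at 14.4 kcal/mol above the complex of the two partners; N4-C3 is 2.50 Å long (bond order 0.11), N1-C8 is 2.15 Å long (0.33). Where does the transition state lie? The transition state comes at 31% of the stretch of the path in which the bonds change. How high is it? The climb comes out as a 14.5 kcal/mol barrier above the complex of the two partners, in electronic energy at B3LYP-D3(BJ)/def2-SVP in the gas phase. Beside it stands an 18.6 kcal/mol barrier above the complex of the two partners, in electronic energy at ωB97M-V/def2-TZVP//B3LYP-D3(BJ)/def2-SVP in the gas phase. How far have the two forming bonds come there? The two forming bonds have made 28% of their change in bond order at the transition state, on average: by that measure (under 40% early, over 60% late) it is early; where it lies on the way, in per cent of the stretch, is another measure. Which of the two has come further at that point? At the transition state, N4-C3 is less advanced than N1-C8. And do N4-C3 and N1-C8 change together or one after the other? Along the path N1-C8 changes before N4-C3. Each new bond has its own mark on the stretch. N1-C8 has made half of its change by 37% of the stretch of the path in which the bonds change, and N4-C3 has made half of its change by 69% of that stretch. The path runs in one stage.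

Now turn again to N4 and C3, and to N1 and C8. 98% into the stretch of the path in which the bonds change, the electronic energy at B3LYP-D3(BJ)/def2-SVP in the gas phase stands at 10.8 kcal/mol below the complex of the two partners; N4-C3 is 1.62 Å long (bond order 0.81), N1-C8 is 1.47 Å long (1.00). At 98% of that stretch the path is not yet at its end: the energy there lies 8.5 kcal/mol above the minimum at the product end of the path. The calculation gives a -19.3 kcal/mol reaction energy between the minima at the two ends of the path, in electronic energy at B3LYP-D3(BJ)/def2-SVP in the gas phase.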